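A: This is what the forecaster saw first: `COc1ccc(/[N:8]=[CH:7]/[O:2][C:1](C)=O)cc1>>COc1ccc([N:8]([CH:7]=[O:2])[C:1](C)=O)cc1`. It thought the acetyl group would move from O2 to N8 in a single shift.

B: Name the step for me.

A: The step drawn here, read from left to right, is a Mumm rearrangement.

B: What has to change?

A: As drawn, N8-C1 forms and O2-C1 breaks, while C7-O2 rises to a double bond and C7-N8 drops to a single bond. The para-methoxyphenyl ring stands on N8.

B: How did the forecaster picture the path?

A: The forecaster pictured N8, C7, O2 and C1 in one cyclic arrangement at the transition state. It reasoned that the nitrogen lone pair would add to C1 while the bond from C1 to O2 would loosen.

B: And the height of the barrier?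

A: The forecaster expected the para-methoxyphenyl group to push electron density into the nitrogen and make it a better nucleophile. It reasoned that poor orbital alignment in the cyclic geometry would still keep the step from being easy.

B: What about the two partial bonds?

A: The forecaster expected C1 to sit roughly midway between its two partners, with both partial bonds long. It argued that a carbon-nitrogen contact would be intrinsically longer than a carbon-oxygen one, so the forming bond should be the longer of the two. The forecaster concluded that the transition state would be central.

B: Now the calculation. How high is the climb?

A: Barriers are counted from the minimum at the reactant end of the path; unless something else is named they are given in electronic energy, in the gas phase, at ωB97M-V/def2-TZVP//B3LYP-D3(BJ)/def2-SVP. The calculation arrives at a barrier of 20.3 kcal/mol in electronic energy above the minimum at the reactant end of the path at ωB97M-V/def2-TZVP//B3LYP-D3(BJ)/def2-SVP in the gas phase. The blind forecast of 28.0 kcal/mol for the barrier in electronic energy above the minimum at the reactant end of the path at ωB97M-V/def2-TZVP//B3LYP-D3(BJ)/def2-SVP in the gas phase lies 7.7 kcal/mol over the calculated value.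

B: Where does the path end?

A: Next comes a reaction energy of -15.7 kcal/mol in electronic energy between the minima at the two ends of the path at ωB97M-V/def2-TZVP//B3LYP-D3(BJ)/def2-SVP in the gas phase.

B: And the saddle point itself?

A: It carries a single imaginary frequency of 353i cm-1. For scale, the two ends of the path have O2-C1 at 1.40 Å at the reactant end of the path and N8-C1 at 1.43 Å at the product end of the path. The optimised structure has N8-C1 at 1.93 Å at the transition state. The forecast of 1.95 Å for N8-C1 is 0.02 Å longer than the calculated value and counts as a hit. The same structure has O2-C1 at 1.81 Å. On the oxygen side, the forecast of 1.80 Å for O2-C1 is 0.01 Å shorter than the calculated value and counts as a hit.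

B: Then the look of the transition state?

A: The bond orders are of Wiberg's kind, in the IAO basis and the charges are IAO charges, at B3LYP-D3(BJ)/def2-SVP. The saddle point has N8-C1 with a bond order of 0.40 at the transition state and O2-C1 with a bond order of 0.44.

B: What of the bonds around C7?

A: There the computed structure has C7-O2 with a bond order of 1.36 and C7-N8 with a bond order of 1.53.

B: And the charge on O2?

A: The calculation pairs O2 with a charge of -0.31 e at the reactant end of the path with O2 with a charge of -0.42 e at the transition state.

B: How far along does each bond stand?

A: N8-C1 stands at 38% of its change in bond order. O2-C1 stands at 55% of its change in bond order. On average the two forming and breaking bonds stand at 46% of their change in bond order. The blind forecast that the transition state would be central holds: the transition state is central.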